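Start with the ring of atoms in which the bonds change, and trace it with me on `C1[C@H]2[C@@H:5]([CH:9]=[CH:7]1)[C@H:2]2[CH3:6]`. Go from H6 to C6, on to C2, across to C5, then C9, then C7. At the saddle point these six reacting atoms close into a ring, and you can follow every change around it.

What has to happen? Look at the methyl carbon C6, which sits on the cyclopropane carbon C2. The C6-H6 bond breaks. The hydrogen ends up on the alkene carbon, where C7-H6 forms. Inside the three-membered ring, C2-C5 breaks, so the small ring opens and only the five-membered ring remains. Now follow the double bonds. C6-C2 rises to a double bond, which gives the vinyl group. C9-C5 rises to a double bond as well. C7-C9 drops to a single bond. What do you get? The product is `C=C[C@@H]1C=CCC1`, a cyclopentene that carries a vinyl group.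

So much you can read from the drawings. What the drawings leave open is the energy. How high is the climb to this saddle point? How much does the answer move when the functional or the basis set is changed? And where does the product lie against the reactant?

Before any number, fix the convention: barriers are counted from the minimum at the reactant end of the path; unless something else is named they are given in electronic energy, in the gas phase, at B3LYP-D3(BJ)/def2-SVP. The saddle point and the minima on both sides of it were optimised there, and every other value is a single point on those geometries.

Take the geometry's own level to begin with. For the hydrogen shift the calculation gives a barrier of 41.1 kcal/mol in electronic energy above the minimum at the reactant end of the path at B3LYP-D3(BJ)/def2-SVP in the gas phase. For the change from reactant to product it gives a reaction energy of -1.6 kcal/mol in electronic energy between the minima at the two ends of the path at B3LYP-D3(BJ)/def2-SVP in the gas phase.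

Now keep functional and basis set and take away the dispersion term. The calculation then gives a barrier of 42.2 kcal/mol in electronic energy above the minimum at the reactant end of the path at B3LYP/def2-SVP//B3LYP-D3(BJ)/def2-SVP in the gas phase. Which way is that? Going from B3LYP-D3(BJ)/def2-SVP to B3LYP/def2-SVP//B3LYP-D3(BJ)/def2-SVP, in electronic energy in the gas phase, raises the barrier, counted from the minimum at the reactant end of the path, by 1.1 kcal/mol. Beside it stands a reaction energy of -1.5 kcal/mol in electronic energy between the minima at the two ends of the path at B3LYP/def2-SVP//B3LYP-D3(BJ)/def2-SVP in the gas phase.

Then change both functional and basis set. Here the calculation gives a barrier of 46.2 kcal/mol in electronic energy above the minimum at the reactant end of the path at M06-2X/def2-TZVP//B3LYP-D3(BJ)/def2-SVP in the gas phase. For the two ends of the path it gives a reaction energy of 0.6 kcal/mol in electronic energy between the minima at the two ends of the path at M06-2X/def2-TZVP//B3LYP-D3(BJ)/def2-SVP in the gas phase. And the barrier against the geometry's own level? Going from B3LYP-D3(BJ)/def2-SVP to M06-2X/def2-TZVP//B3LYP-D3(BJ)/def2-SVP, in electronic energy in the gas phase, raises the barrier, counted from the minimum at the reactant end of the path, by 5.1 kcal/mol.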